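`C[C@@H:7]1[CH:1]=[C:3](C2CCC2)[CH2:6][C:9](=O)[O:4]1`

A methyl group and a hydrogen atom sit on C7, which is also bonded to the ring oxygen O4 and to the alkene carbon C1. C1 carries one hydrogen atom, and its double-bond partner C3 carries a cyclobutyl group. On its other side C3 is joined to the methylene carbon C6, and C6 is bonded to the carbonyl carbon C9 of the ester group. C9 is bonded to O4, and that link completes the ring. With its labels the reactant is `C[C@@H:7]1[CH:1]=[C:3](C2CCC2)[CH2:6][C:9](=O)[O:4]1`. The molecule is a six-membered ring of five carbon atoms and one oxygen atom, with one ring double bond and one stereogenic carbon. The reaction, with the same labels, is `C[C@@H:7]1[CH:1]=[C:3](C2CCC2)[CH2:6][C:9](=O)[O:4]1>>C/[CH:7]=[CH:1]\[C:3](C1CCC1)=[CH2:6].O=[C:9]=[O:4]`. In this step, C6-C9 breaks and C7-O4 breaks, so the ring opens into two molecules. C6-C3 rises to a double bond. C1-C7 rises to a double bond as well. C3-C1 drops to a single bond. O4-C9 rises to a double bond, and C9 leaves with its two oxygen atoms as carbon dioxide, `O=C=O`. The four remaining ring carbons make up the diene `[CH2:6]=[C:3](/[CH:1]=[CH:7]\C)C1CCC1`. In this product the cyclobutyl group stays on C3, an inner carbon of the diene. C1 is the other inner carbon and keeps its hydrogen atom. C6 keeps its two hydrogen atoms and is the unsubstituted methylene end. C7 is the opposite end and keeps the methyl group and its hydrogen atom, and it is no longer a stereogenic carbon. As drawn, the methyl group and C3 stand on the same side of the double bond between C1 and C7. The four-membered ring of the cyclobutyl group stays intact as drawn.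

For this reaction's class there is a card, counted over 55 reactions that we computed ourselves; as drawn, each is a retro-hetero-Diels-Alder loss of carbon dioxide from a 3,6-dihydro-2-pyranone to a diene, and each has a path that joins its two ends; all of them are computed here along the path that forms the new stereogenic double bond in the (Z) form, and start from a 3,6-dihydro-2-pyranone with groups at position 6 and on the double bond. At ωB97M-V/def2-TZVP//B3LYP-D3(BJ)/def2-SVP in the gas phase, all energies are electronic; a barrier counts from the minimum at the reactant end of the path. Eight of ten barriers of the card lie between 42.1 kcal/mol and 50.2 kcal/mol; the median is 46.4 kcal/mol. As an estimate for a member left out, the median of the others has a mean absolute error of 2.9 kcal/mol; for 31% of the members it lies within two kcal/mol. For this reaction the estimate, the median of the other members, is 46.4 kcal/mol. Its calculated barrier is 46.6 kcal/mol. Against the card's middle eight tenths this barrier lies inside the span. The estimate came out 0.2 kcal/mol too low, a miss smaller than the card's mean error of 2.9 kcal/mol. At the saddle point, for C6-C9 eight of ten of the card's reactions have 1.72 Å to 1.79 Å, the card estimates 1.76 Å, and the calculation gives 1.73 Å; for C7-O4 eight of ten of the card's reactions have 2.19 Å to 2.29 Å, the card estimates 2.25 Å, and the calculation gives 2.30 Å. Judged by how far the bond changes have come, the transition state is central.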